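The bonds to be made and broken stand in `C[C:3]#[N+:6][N-:1]/[CH:2]=[N:9]/C1CCC1>>C[c:3]1[n:6][n:1][cH:2][n:9]1C1CCC1`: C3-N9 has to be made, and the drawing has no bond that must be broken. C3 carries the methyl group and N9 the cyclobutyl group, while C2 carries a hydrogen. Joining C3 to N9 closes a five-membered ring of C3, N6, N1, C2 and N9. In the reactant, C3-N6 is drawn triple, C2-N9 double and N1-C2 single, with the positive formal charge on N6 and the negative one on N1. In the product all three are bonds of the ring, and the formal charges are gone.

As drawn, from left to right, this step is a ring closure of an N-imidoyl nitrile imine to a 4H-1,2,4-triazole.

The saddle point and the minima on both sides were optimised at B3LYP-D3(BJ)/def2-SVP, and each other level here is a single point on those geometries. How high is the barrier at the geometry's own level? What follows is electronic energy at B3LYP-D3(BJ)/def2-SVP in the gas phase, with each barrier counted from the reactant at its lowest located minimum, wherever nothing else is named. On the way to the ring, the step has to pass a barrier of 6.2 kcal/mol above the reactant at its lowest located minimum, in electronic energy at B3LYP-D3(BJ)/def2-SVP in the gas phase.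

What do the single points give for the same saddle point? The opening one keeps the functional and takes the other basis set. It gives a barrier of 6.0 kcal/mol above the reactant at its lowest located minimum, in electronic energy at B3LYP-D3(BJ)/def2-TZVP//B3LYP-D3(BJ)/def2-SVP in the gas phase. The next one takes the other functional on the basis set of the geometry, and the calculation arrives at a barrier of 6.3 kcal/mol above the reactant at its lowest located minimum, in electronic energy at PBE0-D3(BJ)/def2-SVP//B3LYP-D3(BJ)/def2-SVP in the gas phase. The remaining one exchanges both. Its result is a barrier of 5.8 kcal/mol above the reactant at its lowest located minimum, in electronic energy at PBE0-D3(BJ)/def2-TZVP//B3LYP-D3(BJ)/def2-SVP in the gas phase.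

What of the product, with its closed ring? The geometry's own level has a reaction energy of -53.2 kcal/mol between the reactant and the product, each at its lowest located minimum, in electronic energy at B3LYP-D3(BJ)/def2-SVP in the gas phase. The single points follow in the same order, opening with a reaction energy of -52.1 kcal/mol between the reactant and the product, each at its lowest located minimum, in electronic energy at B3LYP-D3(BJ)/def2-TZVP//B3LYP-D3(BJ)/def2-SVP in the gas phase. Next stands a reaction energy of -58.7 kcal/mol between the reactant and the product, each at its lowest located minimum, in electronic energy at PBE0-D3(BJ)/def2-SVP//B3LYP-D3(BJ)/def2-SVP in the gas phase. The remaining one gives a reaction energy of -58.4 kcal/mol between the reactant and the product, each at its lowest located minimum, in electronic energy at PBE0-D3(BJ)/def2-TZVP//B3LYP-D3(BJ)/def2-SVP in the gas phase.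

How large is each difference in the barrier, set against the level of the geometry? For the other basis set, with B3LYP-D3(BJ)/def2-SVP as the reference, B3LYP-D3(BJ)/def2-TZVP//B3LYP-D3(BJ)/def2-SVP moves the barrier, counted from the reactant at its lowest located minimum, by no more than 0.2 kcal/mol, in electronic energy in the gas phase: the two values count as about the same. For the other functional, with B3LYP-D3(BJ)/def2-SVP as the reference, PBE0-D3(BJ)/def2-SVP//B3LYP-D3(BJ)/def2-SVP moves the barrier, counted from the reactant at its lowest located minimum, by no more than 0.1 kcal/mol, in electronic energy in the gas phase: the two values count as about the same. For the change of both, with B3LYP-D3(BJ)/def2-SVP as the reference, PBE0-D3(BJ)/def2-TZVP//B3LYP-D3(BJ)/def2-SVP moves the barrier, counted from the reactant at its lowest located minimum, by no more than 0.4 kcal/mol, in electronic energy in the gas phase: the two values count as about the same.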